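The first glance at `c1ccc2n(Cc3nc4ccccc4n3CC[C@H:6]([CH3:3])[O:1][C:4](=[O:8])C)c(=O)n(c2c1)C(C)=C>>c1(Cn2c(=O)n(c3ccccc23)C(C)=C)nc2ccccc2n1CC[CH:6]=[CH2:3].[C:4](=[O:1])(C)[OH:8]` goes to the acetate on the side chain. This is a loss of acetic acid from an acetate. C6 bears the acetate oxygen O1, the methyl carbon C3 and a chain of two methylene groups that ends at a ring nitrogen of the benzimidazole. A benzimidazolone unit hangs on that ring through a further methylene group. In the drawing, O8-H3 forms, C6-O1 breaks and C3-H3 breaks. In the drawn products, C6-C3 becomes a double bond, O1-C4 rises to a double bond and C4-O8 falls to a single bond. Acetic acid then stands beside a terminal alkene.

The forecaster pictured O8 reaching back to take H3 from C3 in one concerted, unimolecular act through a cyclic transition state. The forecaster reasoned that cleavage of C6-O1 would run ahead of the proton transfer. It expected appreciable positive charge on C6 and negative charge on the carboxylate part, in an ion-pair-like transition state. The forecaster judged that a secondary centre would stabilise this charge moderately. The ring nitrogen on the chain should be mildly electron-withdrawing through the two methylene groups. That pull should slightly disfavour charge build-up at C6. The forecaster concluded that the net effect would be small, perhaps a slight rise in the barrier. Any dispersion or electrostatic contact with the remote heteroaromatic groups in the gas phase should be small as well. The forecaster reasoned that the high temperatures needed by simple secondary acetates would imply a high activation free energy. The purely electronic barrier should lie somewhat above that free-energy value. For the geometry, the forecaster expected C6-O1 to be heavily stretched. C3-H3 should be only moderately stretched, with the proton roughly between C3 and O8.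

The source of the coordinates and energies is the neural network potential OrbMol v2. The potential was fitted to ωB97M-V with def2-TZVPD. Each electronic energy includes a correction from a small network taught on like steps at the potential's target DFT level. In what follows, the zero is the reactant-side minimum, in gas-phase electronic energy. The computed step has a barrier of 47.9 kcal/mol. The blind forecast of 48.0 kcal/mol for the barrier turned out 0.1 kcal/mol too high. Its energy balance is a reaction energy that comes to 14.1 kcal/mol from start to end of the path, with the products still together as one complex. The barrier is that of one starting conformer.

The geometry of the saddle point comes next. For the changes in bonding, GFN2-xTB gave the bond orders, of Wiberg's kind. Around C4 the two carbon-oxygen bonds appear as C4-O8 with a bond order of 1.42 at the saddle point and O1-C4 with a bond order of 1.48. The alkene carbons show C6-C3 with a bond order of 1.40. The new bond to hydrogen has O8-H3 measuring 1.35 Å at the saddle, with O8-H3 with a bond order of 0.32. Acetic acid carries an O8-H3 separation of 0.98 Å at the product end.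

The bond from C6 to the acetate oxygen shows C6-O1 with a bond order of 0.27 at the saddle. The reactant has C6-O1 at 1.46 Å at the path's start, set against a C6-O1 distance of 2.08 Å at the transition state. The forecast of 2.22 Å for C6-O1 ended up 0.14 Å too long.

The bond from C3 to the moving hydrogen shows C3-H3 with a bond order of 0.49. The reactant has a C3-H3 distance of 1.09 Å at the start of the path, set against a C3-H3 distance of 1.29 Å at the transition state. The forecast of 1.30 Å for C3-H3 proved 0.01 Å too long. Zero-point energy is not part of the electronic energies, while a hydrogen moves in this step.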